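Look at what sits on the reacting atoms in `C[N+:6](=[CH2:10])[CH-:3]/[CH:8]=[C:7](/Cl)[CH3:4]>>C[N:6]([CH3:10])/[CH:3]=[CH:8]\[C:7](Cl)=[CH2:4]`: C4 is a methyl carbon on C7, C7 also bears a chlorine atom, C10 is a methylene end on N6, and N6 also bears a methyl group.

The step drawn here, read from left to right, is a [1,6] shift of hydrogen from a methyl group, cis to the dipole on the far carbon of the vinyl group, to the methylene end of a vinyl azomethine ylide, giving an N-methyl-1-aminodiene.

What is the molecule on the left? It is an overall neutral ylide: N6 carries the formal positive charge and is double-bonded to C10, while C3, joined to N6, carries the formal negative charge and one hydrogen. From C3 the chain runs on to C8, and C8 is double-bonded to C7. And on the right? You have a diene with no formal charges, in which N6 bears two methyl groups, one of them C10. Which bonds are new, and which are gone? H4-C10 forms and H4-C4 breaks. C4-C7 rises to a double bond, C8-C3 rises to a double bond, C7-C8 drops to a single bond, and N6-C10 drops to a single bond.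

The two levels differ in how the energy is computed, not in the structures: the geometries are those of B3LYP-D3(BJ)/def2-SVP; all energies are electronic energies in the gas phase; by reaction energy is meant the difference between the reactant and the product, each at its lowest located minimum. At M06-2X/def2-TZVP this step's reaction energy is -21.2 kcal/mol; at ωB97M-V/def2-TZVP it is -23.2 kcal/mol: the reaction energy shifts by -2.0 kcal/mol. Over 127 counted steps of this class, shifts run from -2.6 kcal/mol to -1.0 kcal/mol in eight cases of ten, with a median of -1.7 kcal/mol; among those counted, this step lies inside that span. For a further step of this class, the estimate of the reaction energy at ωB97M-V/def2-TZVP is the value at M06-2X/def2-TZVP less 1.7 kcal/mol; 0.9 kcal/mol is the margin (how far that span reaches from its median); the margin is on the shift between the two levels alone, not on how accurate either level is; the margin, 0.9 kcal/mol, is more than half of the median's 1.7 kcal/mol: the rule tells which way the reaction energy shifts rather than by how much. This step by the rule: -21.2 kcal/mol less 1.7 kcal/mol comes to -22.9 kcal/mol; the calculation at ωB97M-V/def2-TZVP has -23.2 kcal/mol; the two values lie 0.3 kcal/mol apart, inside the margin; if the 1.7 kcal/mol is left out, the gap comes to 2.0 kcal/mol.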